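Notes to self on the methyl shift in `C[C:2](=[O:3])OC(C)(C)[CH:9]([CH3:1])[OH:6]`, which gives `CC(C)(O)OC(C)(C)C=O`.

Start with what sits where. C9 is the carbinol carbon: it carries the hydroxyl oxygen O6 with its hydrogen H6, the methyl carbon C1, one hydrogen, and the quaternary carbon with its two methyl groups. That quaternary carbon is joined through the ester oxygen to C2, the acetate carbonyl carbon, which carries its own methyl group and the carbonyl oxygen O3. The labelled reaction is `CC(C)(O[C:2](C)=[O:3])[CH:9]([OH:6])[CH3:1]>>CC(C)(O[C:2](C)([OH:3])[CH3:1])[CH:9]=[O:6]`.

Four bonds are made or lost as drawn. C2-C1 forms and O3-H6 forms. C1-C9 breaks and O6-H6 breaks. Alongside, C9-O6 rises to a double bond and C2-O3 drops to a single bond. Nothing leaves the molecule: an aldehyde ends up at C9, and C2 ends up with a hydroxyl group and a second methyl group. The reacting atoms C1, C2, O3, H6, O6 and C9 make a ring of six atoms at the transition state.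

Now the view from the structures alone. The forecaster reasoned that the hydrogen transfer between the two oxygens would cost little. It reasoned that the methyl shift would be the hard part, since a saturated methyl group should be a poor migrating group. The forecaster concluded that the methyl shift would govern the barrier and that the barrier would be very high. On sequence, the forecaster argued that putting H6 on O3 would make C2 more electrophilic and would leave O6 alkoxide-like, so that O6 would push C1 off C9. It therefore expected O3-H6 to change before C2-C1. The transition state was expected to be late on the heavy-atom coordinate, and the path was expected to show two stages, with hydrogen relocation and then methyl migration.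

Conventions for everything below: the level is B3LYP-D3(BJ)/def2-SVP in the gas phase and the energies are given in electronic energy, unless something else is named; a barrier is counted from the minimum at the reactant end of the path. Also, bond orders are Wiberg bond orders in the IAO basis.

Walking the path from the reactant end, the place to stop is the middle of the stretch, looking at where H6 stands between the two oxygens and where C1 stands between the two carbons. There the calculation gives this situation: 50% into the stretch of the path in which the bonds change, the electronic energy at B3LYP-D3(BJ)/def2-SVP in the gas phase stands at 75.4 kcal/mol above the minimum at the reactant end of the path; C2-C1 is 2.18 Å long (bond order 0.37), O3-H6 is 1.10 Å long (0.54), C1-C9 is 2.15 Å long (0.45), O6-H6 is 1.32 Å long (0.32).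

Where is the saddle point? The calculation says that the transition state lies at 51% of the stretch of the path in which the bonds change. On its position: the blind forecast that the transition state would be late does not hold: judged by how far the bond changes have come, the transition state is central.

How high is it? The calculation gives a barrier of 75.5 kcal/mol in electronic energy above the minimum at the reactant end of the path at B3LYP-D3(BJ)/def2-SVP in the gas phase. A single point on the same geometry gives a barrier of 80.2 kcal/mol in electronic energy above the minimum at the reactant end of the path at ωB97M-V/def2-TZVP//B3LYP-D3(BJ)/def2-SVP in the gas phase. On the height: the blind forecast of 62.0 kcal/mol for the barrier in electronic energy above the minimum at the reactant end of the path at B3LYP-D3(BJ)/def2-SVP in the gas phase came out 13.5 kcal/mol too low.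

Next question: what do the two bonds to H6 do relative to each other? By the calculation, along the path O6-H6 and O3-H6 change together. On the hydrogen against the new carbon-carbon bond: the blind forecast that O3-H6 would change before C2-C1 along the path has the numbers leaning in its favour: they put O3-H6 ahead, though not by enough on every measure for a firm call. On the shape of the path: the forecast that the path would run in two stages does not hold: along the path the bonds change in one stage.

Finally the product end of the stretch, where the things to check are the new bond at C2, the hydroxyl group on O3 and the gap between C1 and C9. The calculation places the molecule as follows: 98% into the stretch of the path in which the bonds change, the electronic energy at B3LYP-D3(BJ)/def2-SVP in the gas phase stands at 42.8 kcal/mol above the minimum at the reactant end of the path; C2-C1 is 1.68 Å long (bond order 0.92), O3-H6 is 0.98 Å long (0.75), C1-C9 is 2.47 Å long (0.05), O6-H6 is 1.63 Å long (0.12).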